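Question: which bonds change when the compound drawn here rearranges, and how high is the barrier of that step?

The reactant is `FC(F)(F)OC[CH2:1][N+:2]#[C-:3]`. C1 is a methylene carbon with two hydrogens. It is bonded to N2 of an isocyano group and to a further methylene carbon, and that carbon carries the oxygen of a trifluoromethoxy group. The trifluoromethoxy group therefore stands on the carbon next to C1, and C1 itself bears only the isocyano group and the rest of the chain. N2 bears a formal positive charge and is triple-bonded to C3. C3 is the end of the molecule: it bears a formal negative charge and holds no other atom. The reacting atoms thus form a line of three, C1, N2, C3, in that sequence.

The step as drawn is `FC(F)(F)OC[CH2:1][N+:2]#[C-:3]>>FC(F)(F)OC[CH2:1][C:3]#[N:2]`. Reading the two sides of the arrow against each other gives the change. On the right, C1 is bonded to C3, and C3 is triple-bonded to N2, so the chain ends in a cyano group and N2 is the terminal atom. The formal charges of the isocyano group are absent from this nitrile. Both sides hold the same atoms, so the step is an isomerisation. The two hydrogens on C1, the neighbouring methylene carbon, the oxygen and the trifluoromethyl group keep all their bonds. The triple bond between the two atoms of the unit also stays in place. What changes is the end of that unit attached to C1: C1-N2 breaks and C1-C3 forms, in the same step. One saddle point connects the isocyanide and the nitrile.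

Energies are electronic, at B3LYP-D3(BJ)/def2-SVP; the barrier is counted from the minimum at the reactant end of the path; each number in a solvent rests on single points at the gas-phase geometries and is set against the gas phase; 0.5 kcal/mol or less counts as about the same. The calculation gives this step a barrier of 43.3 kcal/mol in the gas phase. In acetonitrile the conductor-like model raises the barrier by 1.3 kcal/mol and SMD raises it by 0.6 kcal/mol. In toluene the conductor-like model raises the barrier by 0.7 kcal/mol and SMD raises it by 0.2 kcal/mol: the second counts as about the same as in the gas phase. In the conductor-like model the barrier comes out 0.6 kcal/mol higher in acetonitrile than in toluene. The charges are IAO charges. The labelled atoms are C1, the methylene carbon of the chain, and N2 and C3, the nitrogen and the carbon of the isocyano group as drawn; at them C1-N2 breaks and C1-C3 forms. The labelled atoms bear about as much charge, whatever its sign, at the transition state as at the reactant end of the path. Take 100 steps computed alike whose labelled atoms bear about as much charge, signs aside, at the transition state: acetonitrile in the conductor-like model lowers the barrier in 54 of them, leaves it about the same in 33 and raises it in 13; this step is among the 13 with the higher barrier; in SMD acetonitrile raises this step's barrier.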